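The forecaster thought first of a hydrogen shift inside one molecule. Structures for my own reference: the reactant is `C[CH2:3][n:7]1[cH:4][n:5][cH:10][cH:1]1`, the product is `C[CH-:3][N+:7]1=[CH:1][CH:10]=[N:5][CH2:4]1`. Reading them off as drawn: H3 sits on C3 in the reactant and on C4 in the product. C3-H3 breaks and C4-H3 forms. C3 and C4 are both bonded to N7, so the reacting atoms C3, N7, C4 and H3 make a ring of four atoms at the saddle point. In the product C3 carries a formal negative charge and N7 a formal positive one.

Now the forecast, retold briefly. The forecaster reasoned that a hydrogen bridging two carbons that share only N7 as a neighbour would be geometrically constrained. It reasoned that such a transfer should carry a high intrinsic cost. The forecaster argued that the product would give up the cyclic delocalisation of the ring, with C4 expected to be a saturated carbon bearing two hydrogens. It mistakenly pictured C3 as a carbanion that would be stabilised only by the positive nitrogen next to it, when in fact conjugation also spreads the negative charge onto C1 and N5. The forecaster thought the methyl group on C3 would make that carbanion slightly worse. The forecaster wrongly judged that N5 could spread the positive charge a bit (in the product this imine nitrogen accepts negative charge instead), but thought that the supposed effect would not make up for the charge separation in a gas-phase molecule. The forecaster concluded that the product should lie high above the reactant and that the barrier should be very high as well. The forecaster inferred that the transition state should be late, with the hydrogen expected to be over the middle of its transfer. It expected a stretched C3-H3 bond and a fairly short C4-H3 bond, and it guessed that C3-H3 would be the longer of the two.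

Before any number, the provenance.

Bond orders (Wiberg, IAO basis) and IAO charges are ours, at B3LYP-D3(BJ)/def2-SVP on the geometries of the data set of Grambow, Pattanaik and Green, as is any energy named at that level. The saddle point and the energies at B97-D3/def2-mSVP are that set's own: electronic energies in the gas phase, each side as the set optimised it. The set checked that the motion of the imaginary mode fits the bonds that change, and it reports no path followed down from the saddle point.

Geometry comes next in these notes. For reference, the calculation gives a C3-H3 distance of 1.10 Å in the reactant and a C4-H3 distance of 1.10 Å in the product. The saddle point shows 1.36 Å for C4-H3 and 1.67 Å for C3-H3 at the transition state. The mode that goes with it has a single imaginary frequency of 1533i cm-1.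

How far has each bond come? The calculation gives a C4-H3 bond order of 0.52 at the transition state and a C3-H3 bond order of 0.39. On the shares of change: C4-H3 has made 56% of its change in bond order, and C3-H3 has made 60% of its change in bond order. On the two compared: C3-H3 and C4-H3 are about equally far along at the transition state. On their mean: the two forming and breaking bonds have made 58% of their change in bond order on average at the transition state.

The ring bonds respond too. Around N7 the calculation gives a C3-N7 bond order of 1.12 and an N7-C4 bond order of 1.06. On the other side of the ring it gives an N5-C4 bond order of 1.25, a C1-C10 bond order of 1.37 and a C10-N5 bond order of 1.51.

Charges, since the drawn product has formal charges. For C3 the calculation gives a charge of -0.13 e on C3 in the reactant and a charge of -0.20 e on C3 at the transition state. For H3 it gives a charge of 0.14 e on H3 in the reactant and a charge of 0.13 e on H3 at the transition state.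

Then the energies. The calculation gives an 89.8 kcal/mol barrier above the reactant. For the product side it gives a reaction energy that comes to 34.9 kcal/mol. For the way back it gives a reverse barrier above the product that comes to 54.9 kcal/mol.

Verdicts, item by item. On the forming bond: the blind forecast of 1.35 Å for C4-H3 at the transition state came out 0.01 Å too short, which counts as a hit. On the breaking bond: the forecast of 1.45 Å for C3-H3 came out 0.22 Å too short. On the position of the saddle point: the blind forecast that the transition state would be late does not hold: the transition state is central. On the barrier: the blind forecast of 72.0 kcal/mol for the barrier came out 17.8 kcal/mol too low.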